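What sits at the reacting atoms of this step, which bonds are lost, and what stands on each side?

Let us read the groups straight off the drawing: `CC1=[C:2](C(F)(F)F)[C@H:5]2[N:10]=[N:8][C@:6]1(C)[N:3]=[N:4]2>>Cc1[c:6](C)[n:8][n:10][cH:5][c:2]1C(F)(F)F.[N:4]#[N:3]`. As drawn, from left to right, this step is a retro-Diels-Alder loss of dinitrogen from the bicyclic adduct of an azine and an alkyne.

At the reacting carbons, C5 carries one hydrogen and C6 carries a methyl group. Next to C5 stands C2, with the trifluoromethyl group. Next to C6 stands an unlabelled ring carbon with a second methyl group, and a double bond joins that carbon to C2. The left side is a single bicyclic molecule with C5 and C6 as its bridgeheads. Three bridges of two atoms each link them: C2 with its unlabelled neighbour, N10 with N8, and N4 with N3. The right side holds two molecules: dinitrogen, made of N3 and N4, and a six-membered ring in which N8 and N10 stand side by side between C6 and C5. The two bonds that break are C6-N3 and N4-C5. No pair of atoms that stands apart on the left is bonded on the right. N3-N4, drawn double on the left, rises to a triple bond. In the new ring, C6-N8, C5-N10 and C5-C2 gain double-bond character, while N10-N8 loses double-bond character.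

All energies are electronic energies in the gas phase; the two levels differ in how the energy is computed, not in the structures: the geometries are those of B3LYP-D3(BJ)/def2-SVP; reaction energies are differences between the separate, relaxed molecules of the two sides. The reaction energy of this step is -62.6 kcal/mol at M06-2X/def2-TZVP, -60.4 kcal/mol at ωB97M-V/def2-TZVP, a shift of +2.2 kcal/mol. Over 54 counted steps of this class, the shift has its median at +2.0 kcal/mol; +1.7 kcal/mol to +2.2 kcal/mol holds eight of ten; among those counted, this step lies at the upper end of that span. For a further step in this class, the estimate of the reaction energy at ωB97M-V/def2-TZVP is the value at M06-2X/def2-TZVP plus 2.0 kcal/mol, allowing 0.3 kcal/mol (how far that span reaches from its median); what the margin covers is the shift's spread among the counted steps, not the error of either level. On this step: -62.6 kcal/mol plus 2.0 kcal/mol gives -60.6 kcal/mol, where ωB97M-V/def2-TZVP gives -60.4 kcal/mol; the two values lie 0.2 kcal/mol apart, inside the margin; taken over unchanged, the value at M06-2X/def2-TZVP would lie 2.2 kcal/mol from the one at ωB97M-V/def2-TZVP.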